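Which bonds have to be made and broken in `O=[N+]([O-])c1cccc([C:3]#[N+:5][O-:1])c1.COC(=O)[C:7]#[C:6]C(F)(F)F>>COC(=O)[c:7]1[o:1][n:5][c:3](-c2cccc([N+](=O)[O-])c2)[c:6]1C(F)(F)F`, and what margin belongs on a further step of its class?

The step drawn here, read from left to right, is a 1,3-dipolar cycloaddition of a nitrile oxide to an alkyne.

Two bonds have to be made, C3-C6 and O1-C7, and each joins an atom of one molecule to an atom of the other. No pair of atoms bonded on the left is parted on the right. C3-N5 and C6-C7 are drawn as triple bonds on the left and stand as double bonds in the ring on the right.

The first molecule on the left is a nitrile oxide, a chain of three atoms, C3, N5 and O1, with a formal positive charge on N5 and a formal negative charge on O1. C3 carries a benzene ring, and that ring has a nitro group meta to C3. The second molecule is an alkyne with no hydrogen on either end: C7 bears a methyl ester group, attached through its carbonyl carbon, and C6 bears a trifluoromethyl group.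

The right side is a single molecule, an isoxazole. Its five-membered ring runs O1, N5, C3, C6, C7 and back to O1. The ester group stands on the ring carbon bonded to O1, and the trifluoromethyl group stands on the ring carbon between C7 and C3. The formal charges on N5 and O1 are absent from the drawn ring.

Both levels are run on one set of geometries, from B3LYP-D3(BJ)/def2-SVP; the energies are electronic, in the gas phase; a reaction energy is the difference between the separate, relaxed molecules of the two sides.

This step's reaction energy is -84.4 kcal/mol at B3LYP-D3(BJ)/def2-SVP and -76.7 kcal/mol at B3LYP-D3(BJ)/def2-TZVP, a shift of +7.7 kcal/mol.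

Among the 231 steps counted for this class, the median shift is +6.5 kcal/mol, with eight of ten between +5.4 kcal/mol and +7.7 kcal/mol; this step, one of those counted, lies at the upper end of that span.

For a further step in this class, the reaction energy at B3LYP-D3(BJ)/def2-TZVP is estimated as the one at B3LYP-D3(BJ)/def2-SVP plus 6.5 kcal/mol, allowing 1.2 kcal/mol, as far as that span reaches from the median; that margin is on the change of level alone.

Worked on this step, -84.4 kcal/mol plus 6.5 kcal/mol makes -77.9 kcal/mol; the calculation at B3LYP-D3(BJ)/def2-TZVP has -76.7 kcal/mol, a gap of 1.2 kcal/mol, inside the margin. This step's reaction energy is better taken from ωB97M-V/def2-TZVP, which on the same geometries gives -88.5 kcal/mol.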